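What has to be known starts with what stands on the page: `CCC[C:7]1=[C:8](OC)[CH2:2][S:5](=O)(=O)[CH2:9]1>>CCC[C:7]([C:8](OC)=[CH2:2])=[CH2:9].O=[S:5]=O`. The forecaster reasoned that the five-membered ring would give up its sulfur atom and both oxygens as one fragment.

As drawn, from left to right, this step is a cheletropic loss of sulfur dioxide from a 3-sulfolene to a diene.

What exactly does the drawing fix? S5 carries two oxygens and is bonded to C2 and C9, the two methylene ends of the ring. C8 bears the methoxy group and C7 bears the propyl group, so the two halves of the ring differ. C2-S5 and C9-S5 break. C2-C8 rises to a double bond, C7-C9 rises to a double bond, and C8-C7 drops to a single bond.

What can be said from the structures alone? The forecaster argued that the methoxy oxygen could donate into the emerging diene. It reasoned that positive character developing at C9 would be relayed through C7 onto C8 and the oxygen. The forecaster expected both carbon-sulfur bonds to be stretched at the saddle point, and it expected C9-S5 to be the longer of the two. And what would the climb cost? The forecaster judged that donation from the methoxy group should lower the barrier a little, but that stretching two carbon-sulfur bonds at once would cost more than that saving. The forecaster pictured a transition state about midway between reactant and product, with the bonds partly broken and the diene partly formed.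

Each of these claims needs its own test, so three things have to be settled: the length of each breaking bond at the saddle point, the height of the climb, and the position of the saddle point along the path.

Take the lengths. How far does the bond at the C2 end stretch? A C2-S5 distance of 1.83 Å at the reactant end of the path gives way to a C2-S5 distance of 2.09 Å at the transition state. The forecast of 2.32 Å for C2-S5 came out 0.23 Å too long.

The bond at the other end needs the same check. For C9-S5 the calculation starts from a C9-S5 distance of 1.83 Å at the reactant end of the path and arrives at a C9-S5 distance of 2.37 Å at the transition state. The forecast of 2.46 Å for C9-S5 came out 0.09 Å too long, which counts as a hit.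

How high, then, is the climb to that geometry? The terms of the comparison have to be fixed for any answer to mean something: barriers are counted from the minimum at the reactant end of the path; unless something else is named they are given in electronic energy, in the gas phase, at B3LYP-D3(BJ)/def2-TZVP//B3LYP-D3(BJ)/def2-SVP. On the geometries optimised at B3LYP-D3(BJ)/def2-SVP, the saddle point's and those of the minima on both sides, the barrier in electronic energy above the minimum at the reactant end of the path in the gas phase comes to 16.4 kcal/mol at B3LYP-D3(BJ)/def2-SVP, 19.4 kcal/mol at B3LYP-D3(BJ)/6-31G(d), 24.8 kcal/mol at M06-2X/6-311+G(d,p), 23.2 kcal/mol at PBE0-D3(BJ)/def2-SVP and 22.7 kcal/mol at B3LYP-D3(BJ)/def2-TZVP. The blind forecast of 34.0 kcal/mol for the barrier in electronic energy above the minimum at the reactant end of the path at B3LYP-D3(BJ)/def2-TZVP//B3LYP-D3(BJ)/def2-SVP in the gas phase came out 11.3 kcal/mol too high.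

What of the two ends of the path, taken by themselves? The calculation has a reaction energy in electronic energy between the minima at the two ends of the path at B3LYP-D3(BJ)/def2-TZVP//B3LYP-D3(BJ)/def2-SVP in the gas phase that comes to 4.0 kcal/mol.

Could the surrounding medium change the picture of the climb? Two media can be asked. Going from the gas phase to the SMD (solvation model based on density) continuum model of acetonitrile at B3LYP-D3(BJ)/def2-SVP, in electronic energy, moves the barrier, counted from the reactant at its lowest located minimum, by 0.3 kcal/mol, which counts as about the same. Going from the gas phase to the SMD (solvation model based on density) continuum model of toluene at B3LYP-D3(BJ)/def2-SVP, in electronic energy, moves the barrier, counted from the reactant at its lowest located minimum, by 0.2 kcal/mol, which counts as about the same.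

One question is left: where on the path does the saddle point lie? Lengths alone cannot answer that, and a measure of bonding needs its definition: bond orders are Wiberg bond orders in the IAO basis and charges are IAO charges, at B3LYP-D3(BJ)/def2-SVP. The saddle point has C2-S5 with a bond order of 0.50 at the transition state and C9-S5 with a bond order of 0.33. In the carbon frame the calculation has C2-C8 with a bond order of 1.21, C7-C9 with a bond order of 1.38 and C8-C7 with a bond order of 1.40. Sulfur itself carries 1.93 e on S5 at the reactant end of the path and then 1.55 e on S5 at the transition state.

How far has each breaking bond come on its way from reactant to product? C2-S5 stands at 38% of its change in bond order, and C9-S5 stands at 58% of its change in bond order. The two breaking bonds have made 48% of their change in bond order on average. Is there any intermediate on the way? The path runs in one stage. The blind forecast that the transition state would be central holds: this is a central transition state.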